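`C[C@H:8](O)[N+:3]([O-:6])=[CH2:9]`

C8-O6 has to form and C8-N3 has to break, in `C[C@H:8](O)[N+:3]([O-:6])=[CH2:9]>>C[CH:8](O)[O:6][N:3]=[CH2:9]`.

In this step a carbon-oxygen bond forms and a carbon-nitrogen bond breaks; the steps of its class, steps that start from one molecule, taken from a public data set and computed anew, all share this pattern of bonds between the same elements. The sorting looks at the changing bonds and at which of them share an atom, at nothing beyond in the molecule; the members hold up to 10 non-hydrogen atoms.

The reactant is a nitrone with six non-hydrogen atoms. Its nitrogen, N3, has three neighbours: the oxygen O6, the methylene carbon C9, joined to N3 by a double bond, and the carbon C8. N3 carries a formal plus charge and O6 a formal minus charge, which puts the two charges on directly bonded atoms and leaves the molecule neutral overall. C8 is a stereocentre. Apart from N3, it bears one hydrogen, a methyl group and a hydroxyl group.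

Both bonds named at the start share C8, and the two partners in question, N3 and O6, are neighbours in the reactant. One molecule goes in and one comes out, with the same atoms on both sides. The product is an isomer of the reactant in which O6 links N3 and C8, and every atom is formally uncharged. C8 now bears O6, the hydroxyl group, the methyl group and one hydrogen, and its configuration is drawn unspecified.

Both barriers count from the minimum at the reactant end of the path, at B3LYP-D3(BJ)/def2-SVP, with geometries and harmonic frequencies of that level, as an ideal gas at 298.15 K and 1 atm; in this class one molecule passes through the saddle point. Zero-point energy, thermal enthalpy and entropy all change on the way up; the first two changes, and minus the temperature times the third, make the electronic barrier a free energy of activation. In electronic energy the barrier is 59.4 kcal/mol, in free energy 55.7 kcal/mol: this step's correction comes to -3.7 kcal/mol. -1.2 kcal/mol is the entropy term by itself: translation and nearly all rotation of the single molecule carry through to the saddle point unchanged. Four in five of 137 counted steps of the class show a correction from -3.4 kcal/mol to -0.6 kcal/mol, median -2.3 kcal/mol; this step's correction lies under that range. Taking 2.3 kcal/mol off the electronic barrier of each of these steps gave the one in free energy to within 1.7 kcal/mol in at least four cases in five: the margin to keep. 59.4 kcal/mol less 2.3 kcal/mol leaves 57.1 kcal/mol; computed: 55.7 kcal/mol; the gap, 1.4 kcal/mol, lies inside the margin; the margin is the longer of that range's two sides from the median, so a step beyond the end nearer the median can still lie inside it.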